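Which of these two molecules gives electrons to the other in `C[C:8]#[N+:2][CH2-:5].C[C:3](C(F)F)=[O:6]>>C[C:8]1=[N:2][CH2:5][O:6][C@@:3]1(C)C(F)F`, and how far have the new bonds come at the saddle point?

Let's start with the frontier orbitals, and first the ground rules: the level is B3LYP-D3(BJ)/def2-SVP in the gas phase and the energies are given in electronic energy, unless something else is named; a barrier is counted from the separated molecules. For the orbitals the two molecules need names: partner A is `[CH2-:5][N+:2]#[C:8]C`, which bears N2, C5 and C8, and partner B is `C[C:3](=[O:6])C(F)F`, which bears C3 and O6. Partner A has the HOMO of partner A at -5.3 eV and the LUMO of partner A at -0.1 eV. Partner B has the HOMO of partner B at -7.5 eV and the LUMO of partner B at -1.4 eV. Now pair each filled orbital with the empty orbital on the other molecule: the gap from the HOMO of partner A to the LUMO of partner B, 3.9 eV, is smaller than the gap from the HOMO of partner B to the LUMO of partner A, 7.4 eV. Does charge actually travel from partner A to partner B along the path? Let's keep that question open until we have read the structures.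

The step drawn here, read from left to right, is a 1,3-dipolar cycloaddition of a nitrile ylide to a carbonyl group.

Now take the drawing atom by atom. In partner A, C8 carries a methyl group and is triply bonded to N2, which bears a formal positive charge. N2 is joined to C5, a methylene end with a formal negative charge. In partner B, C3 is the carbonyl carbon, and it carries a methyl group and a difluoromethyl group besides its double bond to O6. Two bonds form, C8-C3 and C5-O6, while C3-O6 drops to a single bond and N2-C8 drops from a triple to a double bond. The ring in the product has five atoms.

We need one convention for what comes next: the bond orders are of Wiberg's kind, in the IAO basis and the charges are IAO charges. Do the two new bonds grow at one pace, or does one run ahead? And where on the way to the product does the saddle point lie?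

The optimised saddle point has lengths of 2.15 Å for C8-C3 and 2.50 Å for C5-O6 at the transition state. For comparison, the product end of the path has C8-C3 at 1.54 Å at the product end of the path and C5-O6 at 1.43 Å. Which of the two new bonds has come further? Back at the saddle point, at the transition state, C5-O6 is less advanced than C8-C3. In terms of bond orders, the bond order of C5-O6 at the transition state, 0.15, is smaller than that of C8-C3, 0.33. The carbonyl bond is still there in the same structure, which has C3-O6 with a bond order of 1.60 at the transition state. As for the position along the path, the two forming bonds have made 20% of their change in bond order on average, and this is an early transition state.

Now we can return to your first question, the direction of charge. Partner A has given up 0.30 e of charge at the transition state, and partner B has taken up 0.30 e of charge at the transition state. On the oxygen of the carbonyl group, the path shows O6 with a charge of -0.42 e at the reactant end of the path and O6 with a charge of -0.50 e at the transition state.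

How high is the barrier, then? The calculation gives a -6.2 kcal/mol barrier in electronic energy above the separated molecules at B3LYP-D3(BJ)/def2-SVP in the gas phase. For the climb out of the complex, the figure is a 1.4 kcal/mol barrier in electronic energy above the complex of the two partners at B3LYP-D3(BJ)/def2-SVP in the gas phase. Counted from the complex of the two partners the barrier in electronic energy at B3LYP-D3(BJ)/def2-SVP in the gas phase is 7.6 kcal/mol higher than counted from the separated molecules. The depth of the complex is no sharp number here: in a double-zeta basis close partners borrow each other's basis functions, and that lowers both the complex and the transition state by a few kcal/mol against the separated molecules. Counted from the separated molecules this barrier is negative: the two first bind to the complex, and the saddle point still lies below where they started.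

What does it cost to bend each partner into shape? Here, the electronic distortion energy of partner A at B3LYP-D3(BJ)/def2-SVP in the gas phase, 7.9 kcal/mol, is smaller than that of partner B, 9.1 kcal/mol. Set against those costs stands an electronic interaction energy of -23.1 kcal/mol between the two distorted partners at the transition state at B3LYP-D3(BJ)/def2-SVP in the gas phase.

Where does the step end? The drawn product lies at the close of the path, with a reaction energy in electronic energy between the separate, relaxed molecules of the two sides at B3LYP-D3(BJ)/def2-SVP in the gas phase that comes to -60.3 kcal/mol.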